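Groups at the reacting atoms, straight off the drawing: `[CH:6]#[N+:7][S-:9].Cc1cccc([C:8](C)=[O:5])c1>>Cc1cccc([C@:8]2(C)[S:9][N:7]=[CH:6][O:5]2)c1`. As drawn, from left to right, this step is a 1,3-dipolar cycloaddition of a nitrile sulfide to a carbonyl group. In the nitrile sulfide, C6 is the terminal carbon, bearing one hydrogen and triple-bonded to N7; N7 carries the formal plus charge and S9, at the other end of the chain, the formal minus. The carbonyl partner is a ketone: C8 is double-bonded to O5 and bears a methyl group and a phenyl ring, and that ring has a methyl group of its own meta to C8. Two bonds form: C6-O5 joins the carbon end of the chain to the carbonyl oxygen, and S9-C8 joins the sulfur end to the carbonyl carbon. C6-N7 drops to a double bond, and O5-C8 drops to a single bond. The formal charges on N7 and S9 are gone in the product. That product has a five-membered ring of C8, S9, N7, C6 and O5. C8 now holds four different substituents, namely S9, O5, the methyl group and the aryl ring, and the drawing gives it one configuration. A barrier is counted from the separated molecules; nothing was optimised in a solvent model: the gas-phase geometries are kept, and the energy in such a model is computed on them as they are; one level serves throughout, B3LYP-D3(BJ)/def2-SVP, and the energies are electronic. For this step a barrier of 5.3 kcal/mol in the gas phase stands beside one of 9.1 kcal/mol in a conductor-like polarizable continuum model of acetonitrile: the change of medium shifts the barrier by +3.8 kcal/mol. Across the 49 steps counted in this class, the shift of the barrier has +3.8 kcal/mol as its median and +2.1 kcal/mol to +5.4 kcal/mol as the span of eight in ten; this step, itself counted, lies within that span. With a further step of the class in view, the estimate of the barrier in the conductor-like model of acetonitrile is the value in the gas phase plus 3.8 kcal/mol; the margin on that is 1.7 kcal/mol, the farthest that the span runs from its median; the margin is as wide as the shift scatters in the class and says nothing of a model's accuracy. For the step at hand, 5.3 kcal/mol plus 3.8 kcal/mol gives 9.1 kcal/mol, the very value computed in the conductor-like model of acetonitrile, to the tenth; the barrier in the gas phase, left as it is, lies 3.8 kcal/mol from the value computed in the conductor-like model of acetonitrile.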